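`CCOC(=O)c1cn[c:2]([N:3]=[N+:1]=[N-:6])[n:4]c1`

Which bonds have to be made and broken, among the atoms C2, N3, N1, N6 and N4, on the way through `CCOC(=O)c1cn[c:2]([N:3]=[N+:1]=[N-:6])[n:4]c1>>CCOC(=O)c1cn[c:2]2[n:3][n:1][n:6][n:4]2c1`? As drawn, from left to right, this step is an azide-tetrazole ring closure.

What is the reactant? The molecule `CCOC(=O)c1cn[c:2]([N:3]=[N+:1]=[N-:6])[n:4]c1` is a pyrimidine ring with two ring nitrogens, N4 and an unlabelled nitrogen, both bonded to C2. C2 carries the azide chain, drawn as three nitrogens in a row: N3 is bonded to C2, N1 is the central atom with a formal positive charge, and N6 is the chain end with a formal negative charge. The ring carbon across from C2 bears an ethyl ester group, and this group stays as drawn on both sides of the arrow.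

Which bond is made, and which is broken? N4-N6 forms, and it is the one new bond. No bond breaks, so every connection of the reactant is still there in the product.

What becomes of the bonds already present? C2-N3 gains double-bond character. N1-N3 and N1-N6, drawn double in the azide chain, become bonds of the new ring.

What is new in the product? The molecule `CCOC(=O)c1cn[c:2]2[n:3][n:1][n:6][n:4]2c1` has a five-membered ring made of C2, N3, N1, N6 and N4, fused to the six-membered ring through the shared atoms C2 and N4. N4 now bears three ring bonds, and the formal charges of the chain are gone from the drawing.

On geometries from B3LYP-D3(BJ)/def2-SVP throughout: electronic energies in the gas phase, with barriers from the reactant at its lowest located minimum.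

Between B3LYP-D3(BJ)/def2-SVP and B3LYP-D3(BJ)/def2-TZVP this step's barrier moves by -0.2 kcal/mol: from 24.8 kcal/mol to 24.6 kcal/mol. Eight of ten of the 355 steps of its class computed alike show a move between -0.5 kcal/mol and +0.7 kcal/mol, with a median of -0.1 kcal/mol: this step lies inside that span. A small median move, -0.1 kcal/mol: on a next step of this class computed alike allow for 0.8 kcal/mol around the barrier at B3LYP-D3(BJ)/def2-SVP with the median added: so near the sum came to the barrier at B3LYP-D3(BJ)/def2-TZVP in eight of ten or more of these steps. Held against this step: the sum, 24.7 kcal/mol, lies 0.1 kcal/mol from the barrier at B3LYP-D3(BJ)/def2-TZVP, 24.6 kcal/mol: inside the allowance.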